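`[CH:2]#[N+:8][CH2-:6].COC[C:4]#[CH:9]>>COC[C:4]1=[CH:9][CH:2]=[N:8][CH2:6]1`

`[CH:2]#[N+:8][CH2-:6].C[Si](C)(C)[C:4]#[CH:9]>>C[Si](C)(C)[C:4]1=[CH:9][CH:2]=[N:8][CH2:6]1`

The two reactions shown share their class: either one, taken from left to right as drawn, is a 1,3-dipolar cycloaddition of a nitrile ylide to an alkyne.

In both the methoxymethyl member and the trimethylsilyl member, the left-hand side holds two molecules: the same nitrile ylide, a chain of C2, N8 and C6, and a terminal alkyne with the triple bond C4-C9 and a hydrogen on C9. The ylide carries a positive formal charge on N8 and a negative one on C6. The right-hand side is one uncharged molecule, a five-membered ring of C2, N8, C6, C4 and C9. Its new bonds are C2-C9 and C6-C4, both single. C4-C9 is triple on the left and double on the right, and the carbon-nitrogen triple bond of the ylide stands as a double bond in the ring; no bond is gone. The changed group sits on C4, an atom whose bonds change, on both sides: methoxymethyl, joined through its methylene carbon, in the methoxymethyl member, and trimethylsilyl, joined through silicon, in the trimethylsilyl member.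

In the solvent model no structure is relaxed again: reactants and products stand as optimised in the gas phase; both reaction energies are defined alike: the difference between the separate, relaxed molecules of the two sides, with the left-hand side subtracted; the four reaction energies are electronic energies, computed at B3LYP-D3(BJ)/def2-SVP; lower means further towards the negative; at 1.0 kcal/mol or less apart, two reaction energies are too close to call. For the reaction energy in the gas phase the calculation returns -94.3 kcal/mol for the methoxymethyl member and -87.0 kcal/mol for the trimethylsilyl member; the methoxymethyl member's reaction energy is the lower of the two, by 7.3 kcal/mol. The reaction energies in a conductor-like polarizable continuum model of acetonitrile are -93.1 kcal/mol (the methoxymethyl member) and -85.6 kcal/mol (the trimethylsilyl member); the two differ by 7.5 kcal/mol, with the methoxymethyl member the lower. On paper, the trimethylsilyl member's reaction forwards and the methoxymethyl member's backwards add up to an exchange, whose energy is the trimethylsilyl member's reaction energy less the methoxymethyl member's. As the medium changes, the methoxymethyl member's reaction energy shifts by +1.2 kcal/mol, the trimethylsilyl member's by +1.4 kcal/mol; that takes the difference from +7.3 kcal/mol to +7.5 kcal/mol: a change of 0.2 kcal/mol. In this class, where 330 pairs of 305 reactions are counted, a reaction energy shifts by 1.0 kcal/mol in the median, a difference by 0.3 kcal/mol (sizes only); eight in ten differences change by 0.6 kcal/mol at most; of 193 pairs with a lower member in the gas phase, that member is still the lower in the conductor-like model of acetonitrile in 177, the other one in none, and the call is too close in 16; the pairs counted for the class include this pair. On a further pair from this class, take the difference in the conductor-like model of acetonitrile to be its value in the gas phase: within 0.6 kcal/mol of that value eight times out of ten; of the 193 ranked pairs the ranking survives in 177; a difference changes by 0.3 kcal/mol in the median, a reaction energy on its own shifts by 1.0 kcal/mol: at least twice as much; the counts compare one setting with the other and give no verdict on the continuum model. The rule, applied to this pair, misses by 0.2 kcal/mol, within the 0.6 kcal/mol allowed; in the gas phase as in the conductor-like model of acetonitrile, the lower reaction energy belongs to the methoxymethyl member.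

How often such an estimate holds was counted on some computed cases of the class; for further cases it may hold less often.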